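Read from the structures, `CCO[C:7](=[CH2:1])[N-:2][N+:9]#[C:3]c1ccccc1>>CCO[C:7]1=[N:2][N:9]=[C:3](c2ccccc2)[CH2:1]1` carries an ethoxy group on C7 and a phenyl group on C3, and both of these carbons are reacting atoms. As drawn, from left to right, this step is a 1,5-electrocyclisation of an N-vinyl nitrile imine.

The reactant `[CH2:1]=[C:7]([N-:2][N+:9]#[C:3]c1ccccc1)OCC` is an open chain of five reacting atoms, running C1, C7, N2, N9, C3. At one end stands C1, a methylene end with two hydrogens, joined by a double bond to C7. Beside C1 and the ethoxy oxygen, C7 is bonded to N2, which bears a formal negative charge and carries no substituent. N2 is joined by a single bond to N9, which bears a formal positive charge and is joined by a triple bond to C3. C3 is the other end of the chain, and its remaining bond goes to the phenyl group. The two formal charges sit on neighbouring nitrogens, and the molecule as a whole is neutral. The two ends of the chain, C1 and C3, are the carbons that must bond to each other.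

C3-C1 forms, and this new bond closes the ring. N2-C7 rises to a double bond, and C7-C1 drops to a single bond. C3-N9, a triple bond in the reactant, is a double bond in the product. N2-N9 is drawn as a single bond on both sides. The product `CCO[C:7]1=[N:2][N:9]=[C:3](c2ccccc2)[CH2:1]1` is a neutral five-membered ring in which C1, with its two hydrogens, stands between C7 and C3, while C7 bears the ethoxy group and C3 the phenyl group.

Both barriers are electronic energies in the gas phase, counted from the reactant at its lowest located minimum, on geometries from B3LYP-D3(BJ)/def2-SVP. -2.4 kcal/mol: by so much this step's barrier moves from B3LYP-D3(BJ)/def2-SVP, 13.5 kcal/mol, to ωB97M-V/def2-TZVP, 11.1 kcal/mol. Among the 100 steps of its class computed alike the median move is -3.4 kcal/mol; between -4.6 kcal/mol and -2.9 kcal/mol lie eight of ten: this step lies over the upper end of that span. Add the class's median to a barrier at B3LYP-D3(BJ)/def2-SVP: in eight of ten or more of these steps the sum lay within 1.2 kcal/mol of the barrier at ωB97M-V/def2-TZVP; on a next step of the class allow for as much. This step's own sum, 10.1 kcal/mol, misses its barrier at ωB97M-V/def2-TZVP by 1.0 kcal/mol: within the allowance; that allowance is the span's longer side: a step can lie beyond the nearer end of the span and within the allowance; with nothing added the two barriers lie 2.4 kcal/mol apart; this step is itself among the 100 steps counted.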